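Take the reaction as drawn and read the groups at its reacting atoms: `C/[CH:1]=[CH:8]\CO.C[C:5](=[O:10])[O:3][OH:4]>>C[C@H:1]1[C@@H:8](CO)[O:4]1.C[C:5]([OH:10])=[O:3]`. The step drawn here, read from left to right, is an epoxidation of an alkene by a peracid (the Prilezhaev reaction).

What sits on the two alkene carbons? C1 bears a methyl group and one hydrogen. C8 bears a hydroxymethyl group and one hydrogen. The C1-C8 double bond is drawn cis, with the methyl group and the hydroxymethyl group on the same side. The hydroxyl oxygen stands one carbon away from C8, and none of its bonds is among those that change. Both molecules are neutral as drawn, and you will find no formal charge on any atom.

Now the second molecule, the peracid. C5 bears a methyl group, is double-bonded to O10 and single-bonded to O3. O3 is joined to O4, and O4 is capped by H4. Which oxygen goes to the alkene? The labels tell you: it is O4, the terminal oxygen of the peroxide link. C1-O4 and C8-O4 are both new bonds, each between an alkene carbon and that same oxygen.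

What does O4 give up? Two bonds: the O4-O3 bond breaks, and the O4-H4 bond breaks. H4 does not stay unattached, because a new bond, H4-O10, forms at the carbonyl oxygen of the peracid. That makes three bonds that form and two that break. The other changes are changes of order: C1-C8 drops to a single bond, C5-O10 drops to a single bond, and O3-C5 rises to a double bond.

And what is new in the products? C1, C8 and O4 make a three-membered ring, an epoxide, with the methyl group on C1 and the hydroxymethyl group on C8. In the carboxylic acid beside it, O3 is now the carbonyl oxygen and O10 bears the former H4.

Both barriers count from the separated molecules, at B3LYP-D3(BJ)/def2-SVP, with geometries and harmonic frequencies of that level, as ideal gases at 298.15 K and 1 atm each; in this class two molecules meet at the saddle point. From electronic to Gibbs free energy a barrier adds three changes: zero-point energy, thermal enthalpy, and entropy times minus the temperature. 6.3 kcal/mol in electronic energy, 17.9 kcal/mol in free energy: a correction of +11.6 kcal/mol. Two molecules become one unit at the saddle point, so free motion turns into vibration: the entropy term alone comes to +11.9 kcal/mol. Four in five of 177 counted reactions of the class show a correction from +10.2 kcal/mol to +11.8 kcal/mol, median +10.8 kcal/mol; here it lies inside that range. Among these reactions a correction of +10.8 kcal/mol brought the electronic barrier to the one in free energy, within a margin of 1.0 kcal/mol, in at least four cases in five. For this reaction the sum is 17.1 kcal/mol, the computed barrier 17.9 kcal/mol: a gap of 0.8 kcal/mol, inside the margin.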